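Start with who sits where. In the azide `COC[N:4]=[N+:6]=[N-:9]`, N4 carries the methoxymethyl group, N6 stands in the middle with the formal plus charge, and N9 stands at the end with the formal minus charge. In `CCC(=O)/[CH:5]=[CH:1]/C`, the double bond C5-C1 has a propanoyl group on C5 and a methyl group on C1. The reaction as drawn is `COC[N:4]=[N+:6]=[N-:9].CCC(=O)/[CH:5]=[CH:1]/C>>CCC(=O)[C@H:5]1[N:4](COC)[N:6]=[N:9][C@@H:1]1C`. The step drawn here, read from left to right, is a 1,3-dipolar cycloaddition of an azide to an alkene.

Reading the product: N4-C5 forms and N9-C1 forms, and a five-membered ring closes through N4, N6, N9, C1 and C5. N4-N6 drops to a single bond, and C5-C1 drops to a single bond. N4 keeps the methoxymethyl group, C5 the propanoyl group and C1 the methyl group. At the saddle point the reacting atoms form a ring of five atoms, and the carbonyl group on C5 is s-trans, its oxygen on the side of its bond to C5 away from the double bond C5-C1.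

That saddle point and the minima on both sides were optimised at B3LYP-D3(BJ)/def2-SVP. Each of PBE0-D3(BJ)/def2-SVP and ωB97X-D/def2-TZVP is a single point on those geometries. How high is the barrier at each of the three levels? How far apart do they put it? And what does each level say about the reaction energy of the step?

What follows is electronic energy at B3LYP-D3(BJ)/def2-SVP in the gas phase, with each barrier counted from the separated molecules, wherever nothing else is named. Shifts come first in these notes, barriers after them. Set against B3LYP-D3(BJ)/def2-SVP, PBE0-D3(BJ)/def2-SVP//B3LYP-D3(BJ)/def2-SVP moves the barrier, counted from the separated molecules, by 0.2 kcal/mol: the two values count as about the same; both barriers are in electronic energy in the gas phase. For the third level, set against B3LYP-D3(BJ)/def2-SVP, ωB97X-D/def2-TZVP//B3LYP-D3(BJ)/def2-SVP raises the barrier, counted from the separated molecules, by 8.2 kcal/mol; both barriers are in electronic energy in the gas phase. As for the barriers themselves, on the geometries optimised at B3LYP-D3(BJ)/def2-SVP, the saddle point's and those of the minima on both sides, the barrier in electronic energy above the separated molecules in the gas phase comes to 12.7 kcal/mol at B3LYP-D3(BJ)/def2-SVP, 12.5 kcal/mol at PBE0-D3(BJ)/def2-SVP and 20.9 kcal/mol at ωB97X-D/def2-TZVP.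

Then the step as a whole, from the two reactants to `CCC(=O)[C@@H]1[C@@H](C)N=NN1COC`, level by level. Starting level first: the calculation gives a reaction energy of -28.4 kcal/mol in electronic energy between the separate, relaxed molecules of the two sides at B3LYP-D3(BJ)/def2-SVP in the gas phase. Single points in turn: the first brings a reaction energy of -35.5 kcal/mol in electronic energy between the separate, relaxed molecules of the two sides at PBE0-D3(BJ)/def2-SVP//B3LYP-D3(BJ)/def2-SVP in the gas phase. The second brings a reaction energy of -27.3 kcal/mol in electronic energy between the separate, relaxed molecules of the two sides at ωB97X-D/def2-TZVP//B3LYP-D3(BJ)/def2-SVP in the gas phase.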